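Student: For `COC(=O)c1cccc([C:7]2=[CH:3][C:6](=[O:2])[C:9](=[O:10])[O:1]2)c1>>COC(=O)c1cccc([C:7]([CH:3]=[C:6]=[O:2])=[O:1])c1.[C-:9]#[O+:10]`, how high is the barrier, and what does the transition state look like?

Tutor: The forecaster thought at once that the two bonds to C9 would differ greatly and that they would not break alike. As drawn, from left to right, this step is a loss of carbon monoxide from a furan-2,3-dione to an alpha-oxoketene.

Read the drawing with me before we go on. The reactant holds a five-membered ring. O1 and C6 are both bonded to C9, and C9 carries O10 as its carbonyl oxygen. C6 carries O2, C3 bears a hydrogen, and C7 bears the aryl ring with its ester group. O1-C9 breaks and C9-C6 breaks, which leaves C9 and O10 as carbon monoxide. C9-O10 rises to a triple bond, and in what remains, O1-C7 rises to a double bond, C3-C7 drops to a single bond and C6-C3 rises to a double bond.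

Now follow the forecaster's reasoning, with only these structures to go on. The forecaster reasoned that electron density would flow from O1 toward the developing carbonyl at C7 and the aryl ring. That push should make O1-C9 easy to stretch. The forecaster reasoned that O10 would support C9 as that bond stretched. It thought that C9-C6 would be weak as a bond between two carbonyl carbons but would have no such push. The forecaster expected the carbon-carbon bond to trail the oxygen-carbon bond and to stay the shorter of the two at the transition state. The forecaster pictured the transition state roughly midway along the path. The forecaster reasoned that the ketene and carbon monoxide would be rather stable and that the weak bonds to C9 would keep the barrier within reach.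

Now let us open the calculation, beginning with the geometry. The computed path starts from O1-C9 at 1.39 Å at the reactant end of the path and C9-C6 at 1.56 Å. The saddle point has O1-C9 at 2.07 Å at the transition state. The forecast of 2.00 Å for O1-C9 was 0.07 Å too short, which counts as a hit. The second bond on C9 stands at C9-C6 at 2.07 Å. The forecast of 1.75 Å for C9-C6 was 0.32 Å too short.

Lengths alone leave the electrons out, so bond orders come next. Here the bond orders are of Wiberg's kind, in the IAO basis and the charges are IAO charges, at B3LYP-D3(BJ)/def2-SVP. The optimised saddle point has O1-C9 with a bond order of 0.25 at the transition state and C9-C6 with a bond order of 0.36. Around the remaining ring atoms we find O1-C7 with a bond order of 1.55, C6-C3 with a bond order of 1.44 and C3-C7 with a bond order of 1.20. Now put the breaking pair on a scale from reactant to product. O1-C9 has covered 76% of the way to its product bond order, and C9-C6 has covered 59% of the way to its product bond order. The two breaking bonds have made 67% of their change in bond order on average. The blind forecast that the transition state would be central does not hold: the transition state is late.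

Let us look at the motion itself. Along the path the bonds change in one stage. The saddle point carries a single imaginary frequency of 265i cm-1. O1-C9 makes up 35% of the stretching of the two breaking bonds in the imaginary mode, and C9-C6 makes up 65% of the stretching of the two breaking bonds in the imaginary mode.

Only now do we need energies, and the convention comes with them: barriers are counted from the reactant at its lowest located minimum; unless something else is named they are given in electronic energy, in the gas phase, at PBE0-D3(BJ)/def2-TZVP//B3LYP-D3(BJ)/def2-SVP. Comparing the two sides of the step gives a reaction energy in electronic energy between the separate, relaxed molecules of the two sides at PBE0-D3(BJ)/def2-TZVP//B3LYP-D3(BJ)/def2-SVP in the gas phase that comes to 24.9 kcal/mol. For the climb to the saddle point, the calculation gives a barrier of 32.1 kcal/mol in electronic energy above the reactant at its lowest located minimum at PBE0-D3(BJ)/def2-TZVP//B3LYP-D3(BJ)/def2-SVP in the gas phase. The blind forecast of 29.0 kcal/mol for the barrier in electronic energy above the reactant at its lowest located minimum at PBE0-D3(BJ)/def2-TZVP//B3LYP-D3(BJ)/def2-SVP in the gas phase was 3.1 kcal/mol too low. On the same geometries the more reliable ωB97M-V/def2-TZVP gives this step a barrier of 27.9 kcal/mol and a reaction energy of +13.9 kcal/mol.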